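`FC(F)(F)[C:3]#[N+:7][O-:4].C/[CH:5]=[CH:9]/C=O`

Good morning, everyone; eyes on the board. At the saddle point of this step, five atoms stand in a ring, and every bond that changes lies on that ring: C3, N7, O4, C5 and C9, in that order around it. Here is the step as drawn, with those atoms labelled: `FC(F)(F)[C:3]#[N+:7][O-:4].C/[CH:5]=[CH:9]/C=O>>C[C@H:5]1[O:4][N:7]=[C:3](C(F)(F)F)[C@@H:9]1C=O`.

As drawn, from left to right, this step is a 1,3-dipolar cycloaddition of a nitrile oxide to an alkene.

What do you have on the left? Two molecules. One is `[O-:4][N+:7]#[C:3]C(F)(F)F`, the nitrile oxide. Read along its reacting atoms: C3 is joined to N7 by a triple bond, N7 carries a formal positive charge, and O4, bound to N7 by a single bond, carries a formal negative charge. What sits on C3? A trifluoromethyl group, and that is its one substituent.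

The other molecule is `C/[CH:5]=[CH:9]/C=O`, an aldehyde that also holds the alkene. Its double bond joins C5 and C9. What do those two carbons bear? C5 bears a methyl group and a hydrogen. C9 bears a hydrogen and the aldehyde group, whose carbonyl carbon is bonded directly to C9. None of these groups belongs to the ring of reacting atoms, yet each stands right next to it.

Now go to the right-hand side, `C[C@H:5]1[O:4][N:7]=[C:3](C(F)(F)F)[C@@H:9]1C=O`. Which atoms have found new partners? C3 is bonded to C9, and O4 is bonded to C5. Two bonds form, then: C3-C9 and O4-C5. They link the two molecules at both ends, so a ring closes. Look at what this does to the substituents. The carbon with the trifluoromethyl group is now joined to the carbon with the aldehyde group, and the oxygen is joined to the carbon with the methyl group.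

What becomes of the multiple bonds? C9-C5 drops to a single bond. C3-N7, a triple bond on the left, is a double bond on the right. N7 and O4 carry no formal charges in the product, and O4 is now bonded to both N7 and C5. C5 and C9 each keep their hydrogen and their group, and each is drawn as a stereocentre with a defined configuration.

At B3LYP-D3(BJ)/def2-SVP in the gas phase: electronic energies, counted from the complex of the two partners; a bond's progress is the share made of its change in Wiberg bond order between the path's two ends.

The step has a barrier of 13.8 kcal/mol and a reaction energy of -38.5 kcal/mol.

At the saddle point C3-C9 measures 2.25 Å (bond order 0.27) and O4-C5 measures 2.32 Å (bond order 0.22).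

The 1,461 steps of its class, computed alike, have a median of 26% for how far the two forming bonds have come at the saddle point, and eight of ten lie between 21% and 31%; here it is 26% on the mean: this step lies inside that span.

Cut in two at their median reaction energy, -34.6 kcal/mol, these steps part so: the more downhill half has its saddle points at a median of 24%, the other half at 29%: in this class the bonds have come less far at the saddle points of the more downhill steps; this step is of the more downhill half.

Three classes computed alike, in the order of their median reaction energies, each with that median and with the median of how far the bonds have come at its saddle points: this step's own class, 1,461 steps: -34.6 kcal/mol, 26%; 32 steps of the kind a cycloreversion of a primary ozonide to a carbonyl oxide and a carbonyl compound: -10.1 kcal/mol, 54%; 34 steps of the kind a Nazarov cyclisation: -2.8 kcal/mol, 45%.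

In this step's class the bonds have come within 5 points of the class's median in eight of ten or more of the steps: so much to allow for on a next step of the class; less far the more downhill that next step is. For steps of this kind the more reliable ωB97M-V/def2-TZVP puts the reaction energy about 10 kcal/mol lower than B3LYP-D3(BJ)/def2-SVP does, which would make it about -48 kcal/mol for this step. At ωB97M-V/def2-TZVP the median reaction energy for this step's class would be about -45 kcal/mol in place of -34.6 kcal/mol.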